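`Br[C:1]([CH:9]=[CH2:5])=[CH2:3].Fc1c(F)c(F)c(C[CH:8]=[O:6])c(F)c1F`

The question is what happens to the barrier when the bromine on C1 of a diene is exchanged for a formyl group, in the diene's ring-forming addition to a pentafluorophenyl aldehyde.

The bromo member is drawn as `Br[C:1]([CH:9]=[CH2:5])=[CH2:3].Fc1c(F)c(F)c(C[CH:8]=[O:6])c(F)c1F>>Fc1c(F)c(F)c(C[C@H:8]2[CH2:3][C:1](Br)=[CH:9][CH2:5][O:6]2)c(F)c1F`, and the formyl member as `O=C[C:1]([CH:9]=[CH2:5])=[CH2:3].Fc1c(F)c(F)c(C[CH:8]=[O:6])c(F)c1F>>O=C[C:1]1=[CH:9][CH2:5][O:6][C@H:8](Cc2c(F)c(F)c(F)c(F)c2F)[CH2:3]1`. In each, C3-C8 and C5-O6 form. C8-O6, C3-C1 and C9-C5 drop to single bonds, and C1-C9 rises to a double bond. The product ring has six members. The varied group stands on C1, an atom that gains no new bond to the aldehyde, and C1 is joined directly to C3, which bonds to C8. The aldehyde carbon C8 carries a methylene group linked to the pentafluorophenyl ring.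

The forecaster reasoned that the rate would depend mainly on how readily C3 gives electron density to C8. It thought that the lone pairs of bromine would donate toward C3. The bromine was expected to be close to neutral or mildly helpful for the C3-C8 bond. A formyl group on C1 was thought to pull density out of the diene and to deplete C3. The forecaster judged that two acceptors on the two partners would be a poor match. It expected the bromo member to have the lower barrier, and it expected this mismatch to open a gap between the members.

The setting, unless another is named: electronic energy, ωB97M-V/def2-TZVP//B3LYP-D3(BJ)/def2-SVP, the gas phase, with a barrier measured from the separated molecules. The blind forecast that the bromo member would have the lower barrier does not hold: the barrier in electronic energy above the separated molecules at ωB97M-V/def2-TZVP//B3LYP-D3(BJ)/def2-SVP in the gas phase for the bromo member, 24.1 kcal/mol, is higher than that for the formyl member, 23.0 kcal/mol. As for the size of the difference, the blind forecast of 3.0 kcal/mol for the gap by which the bromo member would lie below the other, both barriers taken in electronic energy above the separated molecules at ωB97M-V/def2-TZVP//B3LYP-D3(BJ)/def2-SVP in the gas phase, came out 4.1 kcal/mol too large. From one member to the other, the calculation finds that the barrier in electronic energy above the separated molecules at ωB97M-V/def2-TZVP//B3LYP-D3(BJ)/def2-SVP in the gas phase of the formyl member lies 1.1 kcal/mol below that of the bromo member.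

The next thing to examine is each transition state, where the reacting atoms form a ring of six atoms in an endo shape. The bond orders are of Wiberg's kind, in the IAO basis and the charges are IAO charges, at B3LYP-D3(BJ)/def2-SVP. The atom beside the varied group that takes part in a new bond is C3. The bromo member carries a charge of -0.30 e on C3 at the transition state of the bromo member, and the formyl member carries a charge of -0.28 e on C3 at the transition state of the formyl member. C5 sits two bonds away from C1, and its bond to O6 is the other one to ask about. Across the reacting atoms and both new bonds, the two members are about the same in the mean share of their change in bond order that the two forming bonds have made, the charge on C5, the charge on C8, the charge on O6 and the synchronicity, all at the transition state. On the position along the path, the transition state is central in both members.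

The end of the step comes into view with the product of each member: the reaction energy in electronic energy between the separate, relaxed molecules of the two sides at ωB97M-V/def2-TZVP//B3LYP-D3(BJ)/def2-SVP in the gas phase for the formyl member, -33.3 kcal/mol, is lower than that for the bromo member, -30.2 kcal/mol.

Finally, the geometries' own functional gives a second pair of barriers: the barrier in electronic energy above the separated molecules at B3LYP-D3(BJ)/def2-SVP in the gas phase for the formyl member, 16.0 kcal/mol, is lower than that for the bromo member, 18.0 kcal/mol.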